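`c1cncc([CH2:5][C:7](=[O:8])[N-:4][Br:3])c1`

One bond has to be made and two have to go: C5-N4 forms, while C5-C7 and N4-Br3 break. Drawn out with its labels, the reaction is `c1cncc([CH2:5][C:7](=[O:8])[N-:4][Br:3])c1>>c1cncc([CH2:5][N:4]=[C:7]=[O:8])c1.[Br-:3]`. As drawn, from left to right, this step is a Hofmann rearrangement of an N-haloamide anion to an isocyanate and a halide ion.

Take the left side first. The starting material `[O:8]=[C:7]([CH2:5]c1cccnc1)[N-:4][Br:3]` is an anion: the formal negative charge sits on N4, which carries Br3 and is bonded to the carbonyl carbon C7. C7 carries O8 through a double bond, and its remaining bond runs to C5, the methylene carbon that ties this unit to a six-membered ring with one ring nitrogen. Now the right side. In `[O:8]=[C:7]=[N:4][CH2:5]c1cccnc1`, C5 is bonded to N4, and C7 sits between N4 and O8 with a double bond to each. C7-N4 rises to a double bond. Bromine leaves as the ion `[Br-:3]`, which carries the negative charge, and the organic product is neutral. The ring is drawn the same on both sides, and C5 keeps its two hydrogens. So C5 trades C7 for N4, and N4 gives up Br3.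

Three things matter to anyone running this step: where the transition state lies, how high it stands, and in what order the bonds move. The level is B3LYP-D3(BJ)/ma-def2-SVP (with p functions on hydrogen) in a conductor-like polarizable continuum model of water and the energies are given in electronic energy, unless something else is named; a barrier is counted from the minimum at the reactant end of the path; the geometries were optimised in that medium too. Bond orders are Wiberg bond orders in the IAO basis.

The atoms to watch on the path are N4, Br3, C5 and C7. 23% into the stretch of the path in which the bonds change, the electronic energy at B3LYP-D3(BJ)/ma-def2-SVP (with p functions on hydrogen) in a conductor-like polarizable continuum model of water stands at 11.9 kcal/mol above the minimum at the reactant end of the path; C5-N4 is 2.23 Å long (bond order 0.10), C5-C7 is 1.64 Å long (0.76), N4-Br3 is 2.40 Å long (0.63).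

Where does the transition state lie? The transition state comes at 39% of the stretch of the path in which the bonds change. How far have the three bonds come at that point? The three forming and breaking bonds have made 45% of their change in bond order at the transition state, on average: by that measure (under 40% early, over 60% late) it is central; where it lies on the way, in per cent of the stretch, is another measure. How high does it stand? The climb comes out as a barrier in electronic energy above the minimum at the reactant end of the path at B3LYP-D3(BJ)/ma-def2-SVP (with p functions on hydrogen) in a conductor-like polarizable continuum model of water that comes to 15.5 kcal/mol. Beside it stands a barrier in electronic energy above the minimum at the reactant end of the path at ωB97M-V/def2-TZVP//B3LYP-D3(BJ)/ma-def2-SVP (with p functions on hydrogen) in a conductor-like polarizable continuum model of water that comes to 19.7 kcal/mol.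

Do the bonds change together or one after the other? Along the path C5-N4 lags behind N4-Br3. Bond by bond, N4-Br3 is half changed at 32% of the stretch of the path in which the bonds change, and C5-N4 is half changed at 58% of that stretch. The path runs in one stage.

Now back to C5, N4 and Br3. 77% into the stretch of the path in which the bonds change, the electronic energy at B3LYP-D3(BJ)/ma-def2-SVP (with p functions on hydrogen) in a conductor-like polarizable continuum model of water stands at 9.6 kcal/mol below the minimum at the reactant end of the path; C5-N4 is 1.71 Å long (bond order 0.73), C5-C7 is 2.09 Å long (0.11), N4-Br3 is 3.00 Å long (0.01). The point at 77% of that stretch is not the path's end: its energy stands 30.2 kcal/mol above the minimum at the product end of the path. The calculation gives a -39.8 kcal/mol reaction energy in electronic energy between the minima at the two ends of the path at B3LYP-D3(BJ)/ma-def2-SVP (with p functions on hydrogen) in a conductor-like polarizable continuum model of water.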